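`C[N:7]([CH:6]=O)[CH2:4][CH2:1]O`

Bonds to track here are C1-C6, C4-C1, N7-C6 and C4-N7, in `C[N:7]([CH:6]=O)[CH2:4][CH2:1]O>>C[N:7]=[CH2:4].O=[CH:6][CH2:1]O`. A carbon-carbon bond forms, a carbon-carbon bond breaks, a carbon-nitrogen bond breaks and a carbon-nitrogen single bond becomes a double bond: this pattern the step shares with the other members of its class, steps that start from one molecule, all from two public data sets, all recomputed at one level. The sorting looks at the changing bonds and at which of them share an atom, at nothing beyond in the molecule; the members hold up to 10 non-hydrogen atoms.

The reactant is a single open-chain molecule, a formamide. N7 carries three carbons: a methyl group, the formyl carbon C6 and the methylene carbon C4. C6 bears a double-bonded oxygen and one hydrogen. C4 has two hydrogens and is joined to C1, a second methylene, and C1 bears a hydroxyl group. Of the four reacting atoms, C1 and C4 are neighbours, as are C4 and N7, and N7 and C6, while C6 and C1 are the two open ends of that chain of atoms.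

C1-C6 is the new bond, and it joins those two ends. C4-C1 breaks, which cuts the chain between its two methylenes. N7-C6 breaks, which takes the formyl carbon off the nitrogen. C4-N7 rises to a double bond. At the saddle point C1, C4, N7 and C6 form a ring of four atoms.

Two molecules result: the imine `[CH2:4]=[N:7]C`, where C4 is a terminal methylene double-bonded to N7, and the aldehyde `O=[CH:6][CH2:1]O`, where C6 bears C1 in place of N7.

One level throughout, B3LYP-D3(BJ)/def2-SVP, gas phase, geometries and harmonic frequencies included; in this class one molecule passes through the saddle point; each barrier is taken from the minimum at the reactant end of the path. To the electronic barrier is added the change in zero-point energy, the energy that a molecule's vibrations keep even at absolute zero. For this step the calculation gives 98.4 kcal/mol in electronic energy and 95.0 kcal/mol with zero-point energy: its correction is -3.4 kcal/mol. 151 steps of the class are counted: their median correction is -3.2 kcal/mol, and four of five run from -4.2 kcal/mol to -2.4 kcal/mol; this step's correction lies inside that range. An estimate for a further step of the class: its electronic barrier with 3.2 kcal/mol taken off, give or take 1.0 kcal/mol; at least four counted steps in five bear that out. 98.4 kcal/mol less 3.2 kcal/mol leaves 95.2 kcal/mol; computed: 95.0 kcal/mol; the gap, 0.2 kcal/mol, lies inside the margin.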